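`C[Si](C)(C)[C@H:7]1[C:2](=O)[CH:1]=[C:6]1Br>>C[Si](C)(C)/[CH:7]=[C:6](\Br)[CH:1]=[C:2]=O`

`C[Si](C)(C)[C@H:7]1[C:2](=O)[CH:1]=[C:6]1c1ncco1>>C[Si](C)(C)/[CH:7]=[C:6](\c1ncco1)[CH:1]=[C:2]=O`

One class holds both reactions shown: taken from left to right as drawn, either one is an electrocyclic ring opening of a cyclobutenone to a vinylketene.

One swap separates the two: the group on C6 is a bromine atom in the bromo member and an oxazol-2-yl ring in the oxazol-2-yl member. Left-hand side of each: a cyclobutenone, its four ring atoms running C1, C2, C7, C6. C2 carries the carbonyl oxygen, C7 carries a trimethylsilyl group and a hydrogen, C1 carries a hydrogen, and C1-C6 is the ring's double bond. Right-hand side of each: an open-chain vinylketene, the chain running C7, C6, C1, C2, with the oxygen at the end on C2 and the trimethylsilyl group on C7.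

The bond changes are the same in both members. C2-C7 breaks, and the ring is gone. C6-C7 rises to a double bond, C2-C1 rises to a double bond, and C1-C6 drops to a single bond. C2 then has two double bonds, one to C1 and one to the oxygen.

The changed group sits on C6 on each side, directly on an atom whose bonds change: C6 is an end of both C6-C7 and C1-C6. C6 is no end of the broken bond, but it is bonded to C7, which is.

Right-hand side less left-hand side, taken between the reactant and the product, each at its lowest located minimum: that is either member's reaction energy; at neither level is a structure relaxed again: reactants and products stand as optimised at B3LYP-D3(BJ)/def2-SVP; two reaction energies within 1.0 kcal/mol of each other are too close to call; otherwise the more negative one is named as the lower; gas phase and electronic energy are common to the four reaction energies. The bromo member's reaction energy at M06-2X/def2-TZVP amounts to -3.5 kcal/mol, the oxazol-2-yl member's to -1.9 kcal/mol: the bromo member is lower in reaction energy by 1.6 kcal/mol. At ωB97M-V/def2-TZVP the reaction energy of the bromo member is -1.6 kcal/mol and that of the oxazol-2-yl member 0.4 kcal/mol: a difference of 2.0 kcal/mol, and the bromo member lies lower. The difference, the oxazol-2-yl member's reaction energy less the bromo member's, is what a formal exchange would cost or give: the oxazol-2-yl member's reaction forwards together with the bromo member's backwards. The step from M06-2X/def2-TZVP to ωB97M-V/def2-TZVP changes the reaction energy of the bromo member by +1.9 kcal/mol and that of the oxazol-2-yl member by +2.3 kcal/mol; that takes the difference from +1.6 kcal/mol to +2.0 kcal/mol: a change of 0.4 kcal/mol. For this class the count runs over 350 pairs, which draw on 307 reactions: a reaction energy shifts by 2.4 kcal/mol in the median, a difference by 0.3 kcal/mol (sizes only); eight in ten differences change by 0.6 kcal/mol at most; ranking is possible at M06-2X/def2-TZVP for 247 pairs: at ωB97M-V/def2-TZVP the ranking comes out the same in 229, opposite in none, too close to call in 18; this pair was itself counted. For a pair of the class that was not counted, take the difference at ωB97M-V/def2-TZVP to be its value at M06-2X/def2-TZVP: within 0.6 kcal/mol of that value eight times out of ten; in 229 of the 247 ranked pairs the lower member stays the same; one reaction energy alone shifts by 2.4 kcal/mol in the median, at least double the 0.3 kcal/mol of a difference; the accuracy of either level is not what these counts test. The rule, applied to this pair, misses by 0.4 kcal/mol, within the 0.6 kcal/mol allowed; the bromo member stays the lower member, at M06-2X/def2-TZVP and at ωB97M-V/def2-TZVP.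

How often such an estimate holds was counted on some computed cases of the class; for further cases it may hold less often.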